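In the reactant `O=[C:7]1[CH2:8][C:1](c2ccccn2)=[C:4](C(F)(F)F)[CH2:9][O:5]1`, two groups stand on the carbon-carbon double bond of the ring. A pyridyl group, attached through the ring carbon next to its nitrogen, stands on C1, and a trifluoromethyl group stands on C4; neither of these two atoms carries a hydrogen. Each has a methylene neighbour in the ring: C8 is bonded to C1, and C9 is bonded to C4. These two methylene carbons lead to the two ends of the ester group, C8 to the carbonyl carbon C7 and C9 to the ring oxygen O5, and O5 is bonded to C7. The molecule is a cyclic ester with a six-membered ring of five carbons and one oxygen, and the carbonyl oxygen stands outside the ring.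

Labelled on its reacting atoms, the reaction is `O=[C:7]1[CH2:8][C:1](c2ccccn2)=[C:4](C(F)(F)F)[CH2:9][O:5]1>>O=[C:7]=[O:5].FC(F)(F)[C:4]([C:1](c1ccccn1)=[CH2:8])=[CH2:9]`. The ring opens at two bonds: C8-C7 breaks and C9-O5 breaks. No bond forms between atoms that are apart in the reactant. Within the atoms that stay bonded, C8-C1 rises to a double bond, C4-C9 rises to a double bond, O5-C7 rises to a double bond, and C1-C4 drops to a single bond. None of the bonds of the pyridine ring or the trifluoromethyl group changes as drawn. The drawn structures give the two ends of the step and leave open the path between them.

One product is carbon dioxide, `O=[C:7]=[O:5]`: C7 leaves the ring with O5 and the carbonyl oxygen. The other is the open-chain diene `[CH2:8]=[C:1]([C:4](=[CH2:9])C(F)(F)F)c1ccccn1`, made up of the four remaining ring carbons, with C8 and C9 as its two methylene ends. The pyridyl group stays on C1 and the trifluoromethyl group stays on C4, so each inner carbon of the diene carries one of the two groups.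

A card of this reaction's class is counted over 38 reactions that we have computed ourselves, each with a path that joins its two ends; each is, as drawn, a retro-hetero-Diels-Alder loss of carbon dioxide from a 3,6-dihydro-2-pyranone to a diene; all of them start from a 3,6-dihydro-2-pyranone with groups at positions 4 and 5, and have an aryl or hetaryl group as their varied group; this reaction, of which the same holds, is not among them. At ωB97M-V/def2-TZVP//B3LYP-D3(BJ)/def2-SVP in the gas phase, all energies are electronic; a barrier counts from the minimum at the reactant end of the path. The card's barriers have a median of 44.5 kcal/mol, which is the card's estimate for this reaction; eight of ten lie between 43.0 kcal/mol and 48.5 kcal/mol. How far such an estimate carries, the members show: left out in turn and given the median of the others, they are missed by 1.7 kcal/mol on the mean; for 71% of them the estimate lies within two kcal/mol. For this reaction the calculation gives a barrier of 43.2 kcal/mol. This barrier lies inside the span in which eight of ten of the card's barriers lie. The estimate came out 1.3 kcal/mol too high, a miss about as large as the card's mean error of 1.7 kcal/mol. At the saddle point, C8-C7: between 1.70 Å and 1.78 Å in eight of ten of the card's reactions, 1.75 Å in their median, which is the estimate, 1.75 Å in the calculation, 0.00 Å apart; C9-O5: between 2.17 Å and 2.25 Å in eight of ten of the card's reactions, 2.22 Å in their median, which is the estimate, 2.20 Å in the calculation, 0.02 Å apart. As judged by how far its bonds have changed, the saddle point is central.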